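`C[SiH:3](C)[C@@H:2]1[CH:7]=[CH:5][CH:8]=[C:1]1CC#N`

A dimethylsilyl group and a cyanomethyl group sit on neighbouring ring carbons, C2 and C1 respectively, in the reactant of `C[SiH:3](C)[C@@H:2]1[CH:7]=[CH:5][CH:8]=[C:1]1CC#N>>C[SiH:3](C)[C@:1]1(CC#N)[CH:2]=[CH:7][CH:5]=[CH:8]1`. The step drawn here, read from left to right, is a [1,5]-sigmatropic shift of a silyl group around a cyclopentadiene ring.

The reactant `C[SiH:3](C)[C@@H:2]1[CH:7]=[CH:5][CH:8]=[C:1]1CC#N` is a substituted cyclopentadiene. Its ring runs through five carbons, C2, C7, C5, C8 and C1, and C1 is bonded to C2. C2 is the saturated ring carbon: it carries a hydrogen, the silicon atom Si3, and single bonds to its ring neighbours C1 and C7. Si3 carries a hydrogen and two methyl groups, and the Si3-C2 bond is its sole link to the ring. C1 is a doubly bonded ring carbon with no hydrogen; its substituent is a methylene group that ends in a cyano group. C7, C5 and C8 each carry one hydrogen. The two ring double bonds are C1-C8 and C5-C7, joined by the single bond C8-C5.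

Silicon passes from C2 to the adjacent C1: Si3-C2 breaks and Si3-C1 forms. The ring bonds change in the same step. C2-C7 rises to a double bond, and C8-C5 rises to a double bond. C1-C8 drops to a single bond, and C5-C7 drops to a single bond. In the product `C[SiH:3](C)[C@:1]1(CC#N)[CH:2]=[CH:7][CH:5]=[CH:8]1`, C1 is the saturated ring carbon, bearing Si3 and the cyanomethyl group beside its ring neighbours C2 and C8, while C2 is a doubly bonded ring carbon that keeps its hydrogen.

Counted from the reactant at its lowest located minimum: electronic energies, gas phase, geometries from B3LYP-D3(BJ)/def2-SVP throughout. Between B3LYP-D3(BJ)/def2-SVP and ωB97M-V/def2-TZVP this step's barrier moves by -1.9 kcal/mol: from 15.0 kcal/mol to 13.1 kcal/mol. The 212 steps of its class computed alike show -1.7 kcal/mol in the median for that change, eight of ten between -2.6 kcal/mol and -1.3 kcal/mol: this step lies inside that span. For a next step of this class computed alike: add the class's median to the barrier at B3LYP-D3(BJ)/def2-SVP and allow for 0.9 kcal/mol: so near the sum came to the barrier at ωB97M-V/def2-TZVP in eight of ten or more of these steps. Held against this step: the sum, 13.3 kcal/mol, lies 0.2 kcal/mol from the barrier at ωB97M-V/def2-TZVP, 13.1 kcal/mol: inside the allowance.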